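`c1cc([C@@H:5]([CH2:4][CH:3]=[CH2:6])[CH:9]=[CH2:2])co1>>c1cc(/[CH:5]=[CH:9]/[CH2:2][CH2:6][CH:3]=[CH2:4])co1`

`c1ccc(O[C@H:5]([CH2:4][CH:3]=[CH2:6])[CH:9]=[CH2:2])cc1>>c1ccc(O/[CH:5]=[CH:9]/[CH2:2][CH2:6][CH:3]=[CH2:4])cc1`

As drawn, from left to right, either reaction is a Cope rearrangement.

Both reactions run on one chain of six carbon atoms, read in the order C6, C3, C4, C5, C9, C2, with a double bond at each end of it: C6-C3 and C9-C2. Each reactant is an open-chain diene. C4 is a methylene carbon that links C5 to the alkene carbon C3, and C9 is the vinyl carbon on C5, with C2 as its terminal methylene carbon. C5 also bears one hydrogen. The new bond C6-C2 joins the two ends of the chain, and C4-C5 breaks in the same step. C3-C4 rises to a double bond, C5-C9 rises to a double bond, and C6-C3 and C9-C2 each drop to a single bond. The one group that differs stands on C5, an end of the breaking bond C4-C5. In the 3-furyl member, C5 is bonded to a carbon atom of a five-membered furan ring, one that is not adjacent to the ring oxygen. In the phenoxy member, C5 is bonded to an oxygen atom that carries a benzene ring. Each product is an open chain with a terminal alkene, C3-C4, then the methylene carbons C6 and C2, then the alkene C5-C9, drawn trans, with the group on C5.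

The two barriers have one kind of zero: the reactant at its lowest located minimum; every barrier below is an electronic energy in the gas phase; two barriers that lie 1.0 kcal/mol or less apart count as too close to call; one set of geometries, from B3LYP-D3(BJ)/def2-SVP, serves both levels.

For the 3-furyl member the barrier at M06-2X/def2-TZVP is 33.1 kcal/mol, for the phenoxy member it is 36.5 kcal/mol; the 3-furyl member's is the lower by 3.4 kcal/mol.

At ωB97M-V/def2-TZVP, the 3-furyl member has a barrier of 35.8 kcal/mol and the phenoxy member one of 39.0 kcal/mol; the gap is 3.2 kcal/mol, and the lower barrier is the 3-furyl member's.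

Set against M06-2X/def2-TZVP, ωB97M-V/def2-TZVP moves the 3-furyl member's barrier by +2.7 kcal/mol and the phenoxy member's by +2.5 kcal/mol; the gap, the phenoxy member's barrier less the 3-furyl member's, goes from +3.4 kcal/mol to +3.2 kcal/mol: a move of 0.2 kcal/mol.

Among 249 counted pairs that 192 reactions of the class form, a gap moves by 0.3 kcal/mol in the median where a barrier moves by 2.4 kcal/mol (sizes alone), and by 0.5 kcal/mol or less in eight pairs of ten; where the gap is called at M06-2X/def2-TZVP, in 147 pairs, the order holds at ωB97M-V/def2-TZVP in 133, turns in none and is too close to call in 14; this pair is among those counted.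

With a further pair of the class in view, the gap at ωB97M-V/def2-TZVP is usually found within 0.5 kcal/mol of the gap at M06-2X/def2-TZVP; the barriers themselves move at least twice as far: 2.4 kcal/mol in the median against 0.3 kcal/mol; these numbers are on the change of level alone, not on how true either level is.

Worked on this pair: a move of 0.2 kcal/mol, within the 0.5 kcal/mol that eight of ten keep; the pair's order holds: the 3-furyl member has the lower barrier at M06-2X/def2-TZVP and at ωB97M-V/def2-TZVP.

How often such an estimate holds was counted on some computed cases of the class; for further cases it may hold less often.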